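In the reactant `[H]/[C-:2]=[N+:4]1/N(O)C[C:5]1=C` the carbanionic carbon C2 carries one hydrogen and is joined by a double bond to the positively charged nitrogen N4. N4 is a member of a four-membered ring. Its ring neighbours are the nitrogen that bears the hydroxyl group and the carbon C5, which carries an exocyclic methylene group; a ring methylene group links C5 and the hydroxylated nitrogen. C2 stands outside this ring. In the product `C=[C:5]1CN(O)[N:4]=[CH:2]1` C2 has become a ring member of a five-membered ring, placed between N4 and C5, still double-bonded to N4, and the formal charges are gone. Reading one drawing against the other, C5-N4 breaks and C5-C2 forms: C5 moves from the nitrogen to the carbon next to it, and the ring takes in one atom. The exocyclic methylene group and the hydroxyl group are drawn unchanged on both sides.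

The saddle point of this shift and the minima on both sides of it were optimised at B3LYP-D3(BJ)/def2-SVP; the other levels enter as single points on those structures. How high is the barrier, and what does a change of level do to it? As convention, what follows is electronic energy at B3LYP-D3(BJ)/def2-SVP in the gas phase wherever nothing else is named, with each barrier counted from the minimum at the reactant end of the path.

The shifts come before the barriers themselves. With the dispersion correction left out, in electronic energy in the gas phase, the change from B3LYP-D3(BJ)/def2-SVP to B3LYP/def2-SVP//B3LYP-D3(BJ)/def2-SVP moves the barrier, counted from the minimum at the reactant end of the path, by 0.1 kcal/mol, which counts as about the same. For the remaining level the computed result is that in electronic energy in the gas phase, the change from B3LYP-D3(BJ)/def2-SVP to ωB97M-V/def2-TZVP//B3LYP-D3(BJ)/def2-SVP lowers the barrier, counted from the minimum at the reactant end of the path, by 6.0 kcal/mol.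

In the same order of levels, the barrier in electronic energy above the minimum at the reactant end of the path in the gas phase, always with the saddle point and the minima on both sides as optimised at B3LYP-D3(BJ)/def2-SVP, comes to 47.9 kcal/mol at B3LYP-D3(BJ)/def2-SVP, 47.8 kcal/mol at B3LYP/def2-SVP and 41.9 kcal/mol at ωB97M-V/def2-TZVP.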